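What can be read off the drawings before any number is asked for? The sulfine `CC(C)/[CH:8]=[S+:5]/[O-:9]` carries an isopropyl group on C8, and S5 joins C8 to O9. Its partner is either `[CH:7]#[C:4]C(C)(C)C` or `[CH:7]#[C:4]c1ccccn1`. In both alkynes C7 is the terminal carbon, and C4 bears the group that varies: tert-butyl in one member, 2-pyridyl in the other. C8-C4 forms and O9-C7 forms, and a ring of five atoms closes in `CC(C)[C@H]1SOC=C1C(C)(C)C` and `CC(C)[C@H]1SOC=C1c1ccccn1`. The change therefore sits directly on an atom of a forming bond.

What might that do to the barrier? The forecaster reasoned that the 2-pyridyl ring would act as a conjugating, electron-poor group and would activate the triple bond toward C8. It thought that the tert-butyl group would bring no such activation. It also argued that two branched groups meeting at the forming C8-C4 bond would push the barrier up. The forecaster pictured the flat 2-pyridyl ring as meeting no such opposition there. It concluded that the 2-pyridyl member would have the clearly lower barrier, and it guessed how wide the gap would be.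

Unless something else is named, an energy here is an electronic energy at ωB97M-V/def2-TZVP on geometries from B3LYP-D3(BJ)/def2-SVP in the gas phase, and a barrier is counted from the separated molecules. As to the order of the two members, the blind forecast that the 2-pyridyl member would have the lower barrier holds: the barrier in electronic energy above the separated molecules at ωB97M-V/def2-TZVP//B3LYP-D3(BJ)/def2-SVP in the gas phase for the tert-butyl member, 25.9 kcal/mol, is higher than that for the 2-pyridyl member, 19.4 kcal/mol. On the size of the gap, the blind forecast of 4.0 kcal/mol for the gap by which the 2-pyridyl member would lie below the other, both barriers taken in electronic energy above the separated molecules at ωB97M-V/def2-TZVP//B3LYP-D3(BJ)/def2-SVP in the gas phase, came out 2.5 kcal/mol too small. Stated from one member to the other, the barrier in electronic energy above the separated molecules at ωB97M-V/def2-TZVP//B3LYP-D3(BJ)/def2-SVP in the gas phase of the 2-pyridyl member lies 6.5 kcal/mol below that of the tert-butyl member.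

A pair of barriers alone leaves the transition states unseen. What has to be known there? The varied group stands on C4. The bonds to ask about next are C8-C4 and O9-C7. Charges are IAO charges and bond orders are Wiberg bond orders in the IAO basis, at B3LYP-D3(BJ)/def2-SVP.

How far has each forming bond come in the tert-butyl member? At the transition state of the tert-butyl member, O9-C7 and C8-C4 are about equally far along. How evenly do the two bonds change in each member? The synchronicity at the transition state of the tert-butyl member, 0.99, is larger than that at the transition state of the 2-pyridyl member, 0.88. And where on the path does each transition state stand? The transition state is early in both members.

What of the progress and the charges, taken member against member? The two members are about the same in the mean share of their change in bond order that the two forming bonds have made, the charge on O9 and the charge on C4, all at the transition state. The terminal carbon remains to be checked: the charge on C7 at the transition state of the 2-pyridyl member, -0.09 e, is more positive than that at the transition state of the tert-butyl member, -0.13 e. For the carbon bearing the isopropyl group, the two transition states show C8 with a charge of -0.28 e at the transition state of the tert-butyl member and C8 with a charge of -0.26 e at the transition state of the 2-pyridyl member.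

Where does the step end? The reaction energy in electronic energy between the separate, relaxed molecules of the two sides at ωB97M-V/def2-TZVP//B3LYP-D3(BJ)/def2-SVP in the gas phase for the 2-pyridyl member, -56.6 kcal/mol, is lower than that for the tert-butyl member, -49.6 kcal/mol.

One more check remains for the sceptic. The barrier in electronic energy above the separated molecules at B3LYP-D3(BJ)/def2-SVP in the gas phase for the tert-butyl member, 14.9 kcal/mol, is higher than that for the 2-pyridyl member, 7.7 kcal/mol.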